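`C[SiH:5](C)[O:3]/[CH:6]=[CH:4]\[CH:2]=[N:9]\c1ccc(C#N)cc1`

N9-Si5 forms and O3-Si5 breaks: `C[SiH:5](C)[O:3]/[CH:6]=[CH:4]\[CH:2]=[N:9]\c1ccc(C#N)cc1>>C[SiH:5](C)[N:9](c1ccc(C#N)cc1)/[CH:2]=[CH:4]\[CH:6]=[O:3]`. As drawn, from left to right, this step is a 1,5-shift of a silyl group from oxygen to nitrogen.

Start with the reactant. Si5 is a silicon bearing two methyl groups, one hydrogen and O3. O3 is bonded to Si5 on one side and to C6 on the other, so it is the oxygen of a silyl enol ether. C6 bears one hydrogen and is double-bonded to C4, which also bears one hydrogen. That double bond is drawn cis, with O3 and C2 on the same side. C4 is joined by a single bond to C2, and C2 bears one hydrogen and a double bond to N9. N9 is an imine nitrogen. Its other substituent is a benzene ring, and a cyano group stands on the ring carbon opposite the one bonded to N9. The chain from O3 through C6, C4 and C2 to N9 counts five atoms, with Si5 on O3 at one end.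

Four further bonds change their order in the same step. N9-C2 drops to a single bond. C2-C4 rises to a double bond. C4-C6 drops to a single bond. C6-O3 rises to a double bond.

The product, `C[SiH:5](C)[N:9](/[CH:2]=[CH:4]\[CH:6]=[O:3])c1ccc(C#N)cc1`, is new in two places: N9 now bears Si5 along with C2 and the benzene ring, and O3 is the oxygen of an aldehyde at C6. The two methyl groups and the hydrogen on Si5, the benzene ring and the cyano group stand unchanged on both sides of the reaction.

B3LYP-D3(BJ)/def2-SVP for energies, geometries and harmonic frequencies alike, an ideal gas at 298.15 K and 1 atm; in this class one molecule passes through the saddle point, and barriers count from the reactant at its lowest located minimum. Added here are the changes in zero-point energy and thermal enthalpy and the entropy term, which is minus the temperature times the change in entropy. 8.4 kcal/mol in electronic energy, 10.6 kcal/mol in free energy: a correction of +2.2 kcal/mol. One molecule keeps its translation and nearly all its rotation: the entropy term alone comes to +2.7 kcal/mol. 46 reactions counted for the class: a median correction of +2.3 kcal/mol, four in five between +1.7 kcal/mol and +3.6 kcal/mol; here it lies inside that range. Adding 2.3 kcal/mol to the electronic barrier of each of these reactions gave the one in free energy to within 1.3 kcal/mol in at least four cases in five: the margin to keep. Here: 8.4 kcal/mol plus 2.3 kcal/mol makes 10.7 kcal/mol, against 10.6 kcal/mol computed: 0.1 kcal/mol apart, inside the margin.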